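`C/[CH:3]=[CH:7]/[CH2:1][O:6]/[CH:4]=[CH:9]\c1ccc([N+](=O)[O-])cc1`

A methyl group sits on C3 and a nitrophenyl ring sits on C9 in the step as drawn, `C/[CH:3]=[CH:7]/[CH2:1][O:6]/[CH:4]=[CH:9]\c1ccc([N+](=O)[O-])cc1>>C[C@@H:3]([CH:7]=[CH2:1])[C@@H:9](c1ccc([N+](=O)[O-])cc1)[CH:4]=[O:6]`. C3 is double-bonded to C7, C7 carries the methylene carbon C1, and C1 is tied through O6 to C4, which is double-bonded to C9. Both ends of the bond to be made carry a group, and the two carbons on the oxygen carry only hydrogen.

As drawn, from left to right, this step is a Claisen-type [3,3]-sigmatropic rearrangement of an allyl vinyl or allyl aryl ether, sulfide or amine.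

C9-C3 forms and O6-C1 breaks in the same step. C4-O6 rises to a double bond and C1-C7 gains double-bond character. C9-C4 drops to a single bond, and so does C7-C3. At the transition state the reacting atoms form a ring of six atoms, in a boat shape.

The forecaster reasoned that the methyl and aryl groups would raise the barrier by meeting at the bond-forming ends. It also reasoned that the boat should sit above the chair. The nitrophenyl ring should help the C9 end and lower the barrier somewhat. The forecaster expected these effects to offset each other.

The forecaster reasoned that making the aldehyde carbonyl and swapping an ether bond for a carbon-carbon bond should release energy. It expected the lost conjugation between the ring and the alkene to reduce that gain. It thought the two adjacent stereocentres would cost some energy too.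

Now for the barrier itself, with a warning to any chemist who wants one figure: the same saddle point can carry several correct numbers.

Energies are given in electronic energy at ωB97M-V/def2-TZVP//B3LYP-D3(BJ)/def2-SVP in the gas phase and a barrier is counted from the reactant at its lowest located minimum, unless something else is named.

The climb to the saddle point comes out as a barrier of 34.5 kcal/mol at ωB97M-V/def2-TZVP//B3LYP-D3(BJ)/def2-SVP in the gas phase, in electronic energy, above the reactant at its lowest located minimum. For the height of that climb, the blind forecast of 31.0 kcal/mol for the barrier in electronic energy above the reactant at its lowest located minimum at ωB97M-V/def2-TZVP//B3LYP-D3(BJ)/def2-SVP in the gas phase turned out 3.5 kcal/mol too low.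

The next thing to ask is how much the figure moves with the method.

Keeping the structures of the saddle point and of the minima on both sides as B3LYP-D3(BJ)/def2-SVP gave them, the barrier in electronic energy above the reactant at its lowest located minimum in the gas phase is 26.9 kcal/mol at B3LYP-D3(BJ)/def2-SVP, 32.1 kcal/mol at B3LYP/6-31G(d), 34.4 kcal/mol at M06-2X/6-311+G(d,p), 30.7 kcal/mol at PBE0-D3(BJ)/def2-TZVP and 34.5 kcal/mol at ωB97M-V/def2-TZVP.

Each of these can also be read as a shift from the method that supplied the structures. Starting with the first, set against B3LYP-D3(BJ)/def2-SVP, B3LYP/6-31G(d)//B3LYP-D3(BJ)/def2-SVP raises the barrier, counted from the reactant at its lowest located minimum, by 5.2 kcal/mol; both barriers are in electronic energy in the gas phase. Next in line, set against B3LYP-D3(BJ)/def2-SVP, M06-2X/6-311+G(d,p)//B3LYP-D3(BJ)/def2-SVP raises the barrier, counted from the reactant at its lowest located minimum, by 7.5 kcal/mol; both barriers are in electronic energy in the gas phase. For the third, set against B3LYP-D3(BJ)/def2-SVP, PBE0-D3(BJ)/def2-TZVP//B3LYP-D3(BJ)/def2-SVP raises the barrier, counted from the reactant at its lowest located minimum, by 3.8 kcal/mol; both barriers are in electronic energy in the gas phase.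

The step ends at the aldehyde.

The path shows a reaction energy of -14.9 kcal/mol at ωB97M-V/def2-TZVP//B3LYP-D3(BJ)/def2-SVP in the gas phase, in electronic energy, between the minima at the two ends of the path.

A second method yields a reaction energy of -11.8 kcal/mol at B3LYP-D3(BJ)/def2-SVP in the gas phase, in electronic energy, between the minima at the two ends of the path.

The third figure is a reaction energy of -12.4 kcal/mol at ωB97M-V/def2-TZVP//B3LYP-D3(BJ)/def2-SVP in the gas phase, in electronic energy, between the reactant and the product, each at its lowest located minimum.

On the overall balance, the blind forecast of -15.0 kcal/mol for the reaction energy in electronic energy between the reactant and the product, each at its lowest located minimum at ωB97M-V/def2-TZVP//B3LYP-D3(BJ)/def2-SVP in the gas phase turned out 2.6 kcal/mol too low.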